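Which bonds have to be made and which broken, atom by atom, is read from the drawing: `CC(=O)[C:9]#[N+:7][O-:8].c1ccc([CH:6]=[CH2:1])nc1>>CC(=O)[C:9]1=[N:7][O:8][C@@H:6](c2ccccn2)[CH2:1]1`. The step drawn here, read from left to right, is a 1,3-dipolar cycloaddition of a nitrile oxide to an alkene. On the left stand two molecules. The nitrile oxide `CC(=O)[C:9]#[N+:7][O-:8]` has C9 triple-bonded to N7, a formal plus charge on N7, a formal minus charge on O8 and an acetyl group on C9. The alkene `[CH2:1]=[CH:6]c1ccccn1` is a vinyl group on a pyridine ring: C6 is joined to the ring carbon next to the ring nitrogen, and C1 is the methylene end. On the right stands one molecule, `CC(=O)[C:9]1=[N:7][O:8][C@@H:6](c2ccccn2)[CH2:1]1`, with a new five-membered ring made of C9, N7, O8, C6 and C1. Two bonds form: C9-C1 joins the nitrile oxide carbon to the methylene end, and O8-C6 joins the oxygen to the carbon that bears the pyridine ring. No bond is lost outright. C1-C6 drops to a single bond. C9-N7 is drawn triple on the left and double on the right. Both formal charges are gone in the product, where N7 and O8 are neutral. C6 is a stereocentre in the product, drawn as one enantiomer. Throughout this class two molecules become one; both reaction energies are differences between the separate, relaxed molecules of the two sides, product side less reactant side; the geometries, the harmonic frequencies and the energies all come from one level, B3LYP-D3(BJ)/def2-SVP in the gas phase; 298.15 K, every species an ideal gas at 1 atm. This step's reaction energy: -46.3 kcal/mol in electronic energy, -29.0 kcal/mol in free energy; the correction is +17.3 kcal/mol. By itself the entropy term is +14.6 kcal/mol: of two molecules' translation and rotation only one molecule's is left in the product; the remaining +2.7 kcal/mol of the correction comes from zero-point energy and thermal enthalpy. For the 22,021 computed steps of whatever class in which two molecules become one, the largest with 28 non-hydrogen atoms, the corrections have their median at +18.1 kcal/mol; +16.1 kcal/mol to +19.7 kcal/mol holds four in five; for a similar step of a class not counted here: add 18.1 kcal/mol to its electronic reaction energy; margin 2.0 kcal/mol. The margin is too narrow for some kinds of joining, though, whose correction is only about 15 kcal/mol. Within the class, over 1,539 counted steps, the correction has its median at +17.3 kcal/mol; +15.4 kcal/mol to +18.5 kcal/mol holds four of five; the step told here stands inside that range. On a further step of the class the estimate of the reaction energy in free energy is its electronic reaction energy plus 17.3 kcal/mol, give or take 1.9 kcal/mol, that range's farthest reach from its median; a margin here is on the correction alone, not on the reaction energy's own accuracy. On this step, by the count of molecules alone, -46.3 kcal/mol plus 18.1 kcal/mol gives -28.2 kcal/mol, 0.8 kcal/mol from the computed -29.0 kcal/mol: inside the count's margin of 2.0 kcal/mol. The class's rule on this step: -46.3 kcal/mol plus 17.3 kcal/mol gives -29.0 kcal/mol, which is the computed value to the tenth; here the class's rule comes nearer. For steps of this kind the more reliable ωB97M-V/def2-TZVP puts the electronic reaction energy about 7 kcal/mol lower than B3LYP-D3(BJ)/def2-SVP does, which would make it about -53 kcal/mol for this step.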